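The methyl member, then the cyano member: `C/[CH:5]=[N+:6](/C)[O-:7].N#C[C:8]#[C:4]C#N>>C[C@H:5]1[N:6](C)[O:7][C:4](C#N)=[C:8]1C#N` and `C/[N+:6]([O-:7])=[CH:5]/C#N.N#C[C:8]#[C:4]C#N>>C[N:6]1[O:7][C:4](C#N)=[C:8](C#N)[C@H:5]1C#N`.

The two reactions shown share their class: either one, taken from left to right as drawn, is a 1,3-dipolar cycloaddition of a nitrone to an alkyne.

What stays the same in both: the alkyne, with C8 and C4 joined by a triple bond and one cyano group on each of them, and the nitrone core, where C5 is double-bonded to N6, N6 bears a positive charge and a methyl group, and O7 on N6 bears a negative charge. Each left-hand side holds two separate molecules. Each right-hand side holds one molecule, a five-membered ring running C5, N6, O7, C4, C8 and back to C5. Two bonds are new there, in both members: C5-C8 forms and O7-C4 forms. C5-N6 drops to a single bond, and C8-C4 drops to a double bond. The formal charges on N6 and O7 are gone. The one group that is changed sits on C5: a methyl group in the methyl member, a cyano group in the cyano member. C5 is itself an atom whose bonds change, so the group stands directly on such an atom on the left-hand side. On the right-hand side it is still on C5, which is now a ring atom.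

Both reaction energies are defined alike: the difference between the separate, relaxed molecules of the two sides, with the left-hand side subtracted; reactants and products keep the structures optimised at B3LYP-D3(BJ)/def2-SVP, where their harmonic frequencies are computed as well; the four reaction energies are computed at B3LYP-D3(BJ)/def2-SVP for the gas phase; two reaction energies within 1.0 kcal/mol of each other are too close to call; otherwise the more negative one is named as the lower; free energy is meant at 298.15 K, with each molecule as an ideal gas at 1 atm; two molecules end as one in both reactions: translation and rotation are given up for vibration, a loss of entropy that the free energy counts and the electronic energy does not.

For the reaction energy in electronic energy the calculation returns -47.4 kcal/mol for the methyl member and -39.9 kcal/mol for the cyano member, so that the methyl member lies 7.5 kcal/mol lower.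

In free energy, -32.3 kcal/mol is computed as the reaction energy of the methyl member, -25.5 kcal/mol as that of the cyano member: a difference of 6.8 kcal/mol, and the methyl member lies lower.

On paper, the cyano member's reaction forwards and the methyl member's backwards add up to an exchange, whose energy is the cyano member's reaction energy less the methyl member's.

The step from electronic energy to free energy changes the reaction energy of the methyl member by +15.1 kcal/mol and that of the cyano member by +14.4 kcal/mol; that takes the difference from +7.5 kcal/mol to +6.8 kcal/mol: a change of 0.7 kcal/mol.

In this class, where 299 pairs of 305 reactions are counted, signs aside, the median is 16.8 kcal/mol for a reaction energy's shift and 0.5 kcal/mol for a difference's change, and 1.1 kcal/mol bounds the change in eight pairs out of ten; 191 pairs can be ranked in electronic energy, and in free energy the ranking is unchanged in 175, reversed in none and lost, as too close, in 16; that count includes this pair.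

If a further pair from the class is to be judged, the difference in electronic energy is kept as the estimate in free energy, with 1.1 kcal/mol either way covering eight cases out of ten; in 175 of the 191 ranked pairs the lower member stays the same; one reaction energy alone shifts by 16.8 kcal/mol in the median, at least double the 0.5 kcal/mol of a difference; whether the harmonic treatment is right in itself, these counts do not say.

This pair's own difference changes by 0.7 kcal/mol between the two settings, within the rule's 1.1 kcal/mol; and the methyl member keeps the lower reaction energy from electronic energy to free energy.

How often such an estimate holds was counted on some computed cases of the class; for further cases it may hold less often.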